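How high is the barrier when an aryl group passes from boron to palladium in this coupling? The step reads `[Pd+:1]([c:5]1nc2n(CCS2(=O)=O)c1C(N1CCOCC1)=O)(<-[P:2](C1CCCCC1)(C1CCCCC1)C1CCCCC1)<-[OH:3][B-:4]([c:6]1ccc(F)cc1)(O)O>>[Pd:1](<-[OH:3][B:4](O)O)([c:5]1c(n2c(S(CC2)(=O)=O)n1)C(N1CCOCC1)=O)([c:6]1ccc(cc1)F)<-[P:2](C1CCCCC1)(C1CCCCC1)C1CCCCC1`. In kind, the step is a transmetalation from a bound boronate. On Pd1 sit C5 of a fused heteroaryl ring system bearing a sulfone and a morpholine amide, the phosphorus P2 and the oxygen O3. P2 belongs to tricyclohexylphosphine. O3 is a hydroxyl oxygen joining Pd1 to B4, and B4 also carries further hydroxyl groups and the para-fluorophenyl ring through C6. C6 already touches Pd1 at the start, though the drawing shows no bond between the two. Pd1-C6 forms and C6-B4 breaks. A neural network potential named OrbMol v2 supplied both geometries and energies.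

The forecaster read the start as a tight internal ion pair, a cationic palladium center held against an anionic aryl borate through O3, with hydroxyl groups making B4 electron-rich and its bond to C6 unusually nucleophilic. It judged the ring of Pd1, O3, B4 and C6 preorganized by the contact at C6, and it took the electron-poor heteroaryl group on C5 to keep Pd1 electrophilic, which pointed to a modest barrier, mainly the cost of stretching the bond from C6 to B4 while B4 began to flatten. The phosphine added some crowding, it reasoned, but lay opposite the incoming aryl and stayed on the metal. Neutralizing the charges and gaining a strong bond from Pd1 to C6 promised a strongly downhill step in the gas phase, though it thought the poorer donor oxygen left on the neutral boric acid and an aryl opposite the phosphine would limit that driving force. A low barrier and an exothermic step led it to place the saddle point fairly early to central, with the forming bond still longer than its final value and the breaking bond only partly stretched.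

Only this step of the coupling was computed, starting from the bound boronate. The path links the start and the end through a saddle point. Numbers mean gas-phase electronic energy, measured from the first minimum. The step requires a climb of 11.2 kcal/mol to the saddle point. The path was followed from one starting conformer. For the barrier the forecast came to 9.0 kcal/mol, 2.2 kcal/mol too low. The step ends 3.0 kcal/mol below its start. The end minimum faces a return barrier of 14.2 kcal/mol. For the end minus the start the forecast came to -16.0 kcal/mol, 13.0 kcal/mol too low. The potential imitates ωB97M-V in def2-TZVPD. The geometry comes next. At the top C6 stands opposite P2, and O3 opposite C5. Pd1-C6 passes from 2.37 Å at the outset to 2.17 Å at the top and to 2.05 Å at the finish. For the forming bond at the transition state the guess stood at 2.24 Å, 0.07 Å too long. C6-B4 passes from 1.65 Å at the outset to 2.03 Å at the top. On the breaking bond at the transition state the forecaster said 1.90 Å, which is 0.13 Å too short. Pd1-C5 is 1.97 Å at all three points. Pd1-O3 is 2.12 Å at the outset and 2.15 Å at the top. Pd1-P2 goes from 2.27 Å at the outset to 2.32 Å at the top and to 2.40 Å at the finish. B4-O3 is 1.47 Å at the top, against 1.55 Å at the outset and 1.39 Å at the finish. The sum of the three oxygen-boron-oxygen angles at B4 moves from 329° through 344° at the top to 360°.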